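How does this acyl azide turn into an isocyanate and a nitrogen molecule, and how high is the barrier on the way?

Take the reaction as drawn, `CC[CH:9](CC)[C:4](=O)[N:5]=[N+:2]=[N-:1]>>CC[CH:9](CC)[N:5]=[C:4]=O.[N:2]#[N:1]`, and begin on the left. C4 is a carbonyl carbon with three neighbours: its oxygen, C9 and N5. C9 carries one hydrogen and two ethyl groups. N5 is the inner end of a chain of three nitrogens, N5, N2 and N1, joined by double bonds. N2 bears a formal plus charge and N1 a formal minus charge.

Now read the right side. C9 still has its hydrogen and its two ethyl groups, but its nitrogen neighbour N5 has taken the place of C4. C4 now has two neighbours, the oxygen and N5, with a double bond to each: that is the isocyanate group. N2 and N1 stand apart as a neutral molecule with a triple bond between them.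

Set the two sides against each other and the bookkeeping is short. C9-C4 breaks. N5-N2 breaks. C9-N5 forms. C4-N5 rises to a double bond, and N2-N1 rises to a triple bond. The carbon-oxygen bond is a double bond on both sides, and the ethyl groups keep all their bonds.

Count the bonds by order and the atoms stay tidy. C4 has four on the left and four on the right. N5 has three on the left, one to C4 and two to N2, and three on the right, two to C4 and one to C9. Both formal charges are gone on the right, so each product is a neutral closed molecule.

All of this belongs to one step, with one saddle point between the azide and the two products. How high is that saddle point?

Energies are electronic, at B3LYP-D3(BJ)/def2-SVP; the barrier is counted from the minimum at the reactant end of the path; each number in a solvent rests on single points at the gas-phase geometries and is set against the gas phase; 0.5 kcal/mol or less counts as about the same.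

For this step the calculation finds a barrier of 33.4 kcal/mol in the gas phase.

For acetonitrile, the conductor-like model lowers the barrier by 1.3 kcal/mol; SMD lowers it by 0.7 kcal/mol.

For toluene, the conductor-like model lowers the barrier by 0.7 kcal/mol; SMD lowers it by 0.3 kcal/mol: the second counts as about the same as in the gas phase.

Acetonitrile leaves the barrier 0.6 kcal/mol below where toluene leaves it, both in the conductor-like model.

Charges are IAO charges.

The labelled atoms as drawn are C9, the carbon with the two ethyl groups, the carbonyl carbon C4, and the three azide nitrogens N5, N2 and N1; at them C9-N5 forms, C9-C4 and N5-N2 break, C4-N5 rises to a double bond and N2-N1 rises to a triple bond.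

The labelled atoms bear 0.42 e less charge, whatever its sign, at the transition state than at the reactant end of the path.

Take 100 steps computed alike whose labelled atoms bear over 0.10 e less charge, signs aside, at the transition state: acetonitrile in the conductor-like model lowers the barrier in 31 of them, leaves it about the same in 36 and raises it in 33; this step is among the 31 with the lower barrier; in SMD acetonitrile lowers this step's barrier. With the geometries unchanged, a better level, ωB97M-V/def2-TZVP, gives this step a gas-phase barrier of 25.6 kcal/mol.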